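A student asks: when `c1ccoc1` adds to `C=C(F)C(=O)OC`, what separates the exo path from the endo path, and how high is each barrier?

Start with what the drawing tells you. Take the open-chain molecule first, labelled `COC(=O)[C:1](F)=[CH2:7]`. Its carbon C1 carries two groups, a fluorine atom and the ester group, and it is double-bonded to C7, a methylene end with no substituent at all. Now the ring molecule, labelled `o1[cH:4][cH:3][cH:6][cH:5]1`. This is a five-membered ring in which the oxygen is bonded to both C4 and C5, and C3 and C6 make up the other side of the ring. Each of these four ring carbons carries one hydrogen.

Which bonds must change? Two bonds form, C4-C7 and C5-C1, and the oxygen ends up as a bridge between C4 and C5. C3-C6 rises to a double bond, while C4-C3, C6-C5 and C7-C1 each drop to a single bond.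

The fork lies elsewhere. Both paths make exactly these bonds, and they go by different names. The exo path runs `o1[cH:4][cH:3][cH:6][cH:5]1.COC(=O)[C:1](F)=[CH2:7]>>COC(=O)[C@@:1]1(F)[C@H:5]2O[C@H:4]([CH:3]=[CH:6]2)[CH2:7]1` and ends in `COC(=O)[C@]1(F)C[C@H]2C=C[C@@H]1O2`. The endo path runs `o1[cH:4][cH:3][cH:6][cH:5]1.COC(=O)[C:1](F)=[CH2:7]>>COC(=O)[C@:1]1(F)[C@H:5]2O[C@H:4]([CH:3]=[CH:6]2)[CH2:7]1` and ends in `COC(=O)[C@@:1]1(F)[CH2:7][C@H:4]2[CH:3]=[CH:6][C@@H:5]1O2`. The two products differ at C1 alone, in the configuration of that carbon. Both paths have a transition state in which the reacting atoms form a ring of six atoms, with the ester carbonyl group s-cis to the reacting C7-C1 double bond in each.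

What should one expect from these structures? The forecaster reasoned that C1 would have to put one of its two groups in the endo position on either path. The forecaster argued that the endo placement should be costly for the ester group because C1 carries a second substituent. It thought that overlap of the carbonyl carbon with C3-C6 would repay little of that. The forecaster expected that the exo path would have the lower barrier.

What follows is electronic energy at ωB97M-V/def2-TZVP on geometries from B3LYP-D3(BJ)/def2-SVP in the gas phase wherever nothing else is named, with each barrier counted from the separated molecules. For the two barriers, the blind forecast that the exo path would have the lower barrier does not hold: the barrier in electronic energy above the separated molecules at ωB97M-V/def2-TZVP//B3LYP-D3(BJ)/def2-SVP in the gas phase on the endo path, 20.4 kcal/mol, and that on the exo path, 20.4 kcal/mol, are about the same. Put as a gap, the barrier in electronic energy above the separated molecules at ωB97M-V/def2-TZVP//B3LYP-D3(BJ)/def2-SVP in the gas phase of the exo path and that of the endo path lie 0.0 kcal/mol apart, which counts as about the same. The exo path and the endo path lie too close to name a winner.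

What do the transition states look like, then? The charges are IAO charges and the bond orders are of Wiberg's kind, in the IAO basis, at B3LYP-D3(BJ)/def2-SVP. The transition state is central in both paths. Side by side, the two paths are about the same in the mean share of their change in bond order that the two forming bonds have made, the charge on C4, the charge on C5, the charge on C7, the charge on C1 and the synchronicity, all at the transition state. Now look at the two forming bonds on the exo path: C4-C7 is further along than C5-C1 at the exo transition state.

Now the step as a whole. The exo path has a reaction energy of -13.5 kcal/mol in electronic energy between the separate, relaxed molecules of the two sides at ωB97M-V/def2-TZVP//B3LYP-D3(BJ)/def2-SVP in the gas phase on the exo path. The endo path has a reaction energy of -13.6 kcal/mol in electronic energy between the separate, relaxed molecules of the two sides at ωB97M-V/def2-TZVP//B3LYP-D3(BJ)/def2-SVP in the gas phase on the endo path. Set next to each other, the reaction energy in electronic energy between the separate, relaxed molecules of the two sides at ωB97M-V/def2-TZVP//B3LYP-D3(BJ)/def2-SVP in the gas phase on the endo path, -13.6 kcal/mol, and that on the exo path, -13.5 kcal/mol, are about the same.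

Last comes the level of the geometries. There the exo path shows a 16.3 kcal/mol barrier in electronic energy above the separated molecules at B3LYP-D3(BJ)/def2-SVP in the gas phase on the exo path. The endo path shows a 16.9 kcal/mol barrier in electronic energy above the separated molecules at B3LYP-D3(BJ)/def2-SVP in the gas phase on the endo path. In one line, the barrier in electronic energy above the separated molecules at B3LYP-D3(BJ)/def2-SVP in the gas phase on the endo path, 16.9 kcal/mol, and that on the exo path, 16.3 kcal/mol, are about the same.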